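Let us put the methyl member on the board: `C[N:9]=[N+:5]=[N-:1].C[C:7]#[C:8]C(F)F>>C[n:9]1[n:5][n:1][c:8](C(F)F)[c:7]1C`. Beside it we write the allyl member: `C=CC[N:9]=[N+:5]=[N-:1].C[C:7]#[C:8]C(F)F>>C=CC[n:9]1[n:5][n:1][c:8](C(F)F)[c:7]1C`. The azide `C[N:9]=[N+:5]=[N-:1]` or `C=CC[N:9]=[N+:5]=[N-:1]` meets the same alkyne, `C[C:7]#[C:8]C(F)F`, in which C7 carries a methyl group and C8 a difluoromethyl group. N9-C7 and N1-C8 form in both members. Each product carries a five-membered ring of three nitrogens and two carbons. The one change sits on N9, an atom that gains a bond: we have a methyl group there in one member and an allyl group in the other. Both groups reach N9 through a saturated carbon, and the allyl group has its carbon-carbon double bond at the next carbon along.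

What would one expect from these structures? The forecaster reasoned that this double bond would alter the frontier orbitals of the azide only very slightly. It expected both groups to act as weak donors of comparable inductive character. The forecaster argued that N9 would be only one of two bonding sites and that this would mute any electronic effect of its group. It expected any contact between the allyl double bond and the alkyne to be present in the complex already and to cancel. The forecaster concluded that the two barriers would be essentially indistinguishable and that any leaning would go to a marginally lower allyl barrier.

Here the level is ωB97M-V/def2-TZVP//B3LYP-D3(BJ)/def2-SVP in the gas phase, energies are told in electronic energy and a barrier is measured from the complex of the two partners, save where something else is named. The blind forecast that the two barriers would come out about the same does not hold: the barrier in electronic energy above the complex of the two partners at ωB97M-V/def2-TZVP//B3LYP-D3(BJ)/def2-SVP in the gas phase for the allyl member, 22.2 kcal/mol, is lower than that for the methyl member, 23.9 kcal/mol. As to the size of the gap, the blind forecast of 0.3 kcal/mol for the gap between the two barriers in electronic energy above the complex of the two partners at ωB97M-V/def2-TZVP//B3LYP-D3(BJ)/def2-SVP in the gas phase came out 1.4 kcal/mol too small. The calculation has it that the barrier in electronic energy above the complex of the two partners at ωB97M-V/def2-TZVP//B3LYP-D3(BJ)/def2-SVP in the gas phase of the allyl member lies 1.7 kcal/mol below that of the methyl member.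

Now we look at each transition state in turn. The bond orders are of Wiberg's kind, in the IAO basis, at B3LYP-D3(BJ)/def2-SVP. We ask about N9-C7, the bond on the atom that carries the group, and then about its partner N1-C8. N1-C8 and N9-C7 are about equally far along at the transition state of the methyl member, and N1-C8 and N9-C7 are about equally far along at the transition state of the allyl member. Setting the two members side by side, the two members are about the same in the mean share of their change in bond order that the two forming bonds have made, the share of its change in bond order that N9-C7 has made, the share of its change in bond order that N1-C8 has made and the synchronicity, all at the transition state. On the path as a whole, the transition state is early in both members.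

Where does the step end? Here the reaction energy in electronic energy between the minima at the two ends of the path at ωB97M-V/def2-TZVP//B3LYP-D3(BJ)/def2-SVP in the gas phase for the methyl member, -73.9 kcal/mol, and that for the allyl member, -74.5 kcal/mol, are about the same.

We finish by writing two more barriers on the board. The methyl member also has a barrier for the methyl member of 20.8 kcal/mol in electronic energy above the complex of the two partners at B3LYP-D3(BJ)/def2-SVP in the gas phase. The allyl member has a barrier for the allyl member of 19.1 kcal/mol in electronic energy above the complex of the two partners at B3LYP-D3(BJ)/def2-SVP in the gas phase.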